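How high is the barrier of this step in two kinds of calculation, and what do I allow for on a next step of its kind?

Start with what the drawing puts on and next to the atoms that react: `O=[C:6]=[CH:9]Cl.C1CC([CH:7]=[O:2])C1>>O=[C:6]1[C@H:9](Cl)[C@@H:7](C2CCC2)[O:2]1`. The step drawn here, read from left to right, is a [2+2] cycloaddition of a ketene with a carbonyl compound to a beta-lactone.

The ketene is `O=[C:6]=[CH:9]Cl`. C6 is its central carbon, with a double bond to the terminal oxygen and a double bond to C9. C9 is the end carbon of the chain, and it bears one hydrogen and one chlorine atom, so the chlorine stands directly on a reacting atom.

The partner, `[O:2]=[CH:7]C1CCC1`, is an aldehyde. Its carbonyl carbon, C7, bears one hydrogen and is joined to a carbon of a cyclobutane ring. O2 is the carbonyl oxygen and bears nothing else. The ring of four carbons stands next to C7 as a substituent, and none of its atoms is labelled as reacting.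

Now the bonds. Two bonds form, each joining an atom of the ketene to an atom of the aldehyde. C9-C7 forms between the chlorine-bearing carbon and the aldehyde carbon, and C6-O2 forms between the central ketene carbon and the aldehyde oxygen. C9-C6 drops to a single bond, and C7-O2 drops to a single bond.

What is new in the product is a four-membered ring running C6, C9, C7, O2. In it C6 is a carbonyl carbon, C9 bears chlorine and hydrogen, and C7 bears hydrogen and the cyclobutyl group.

The geometries come from B3LYP-D3(BJ)/def2-SVP; the barriers, electronic energies in the gas phase, count from the separated molecules. From M06-2X/def2-TZVP to ωB97M-V/def2-TZVP this step's barrier goes from 16.3 kcal/mol to 15.6 kcal/mol: by -0.7 kcal/mol. In its class, 357 steps computed alike, the same change comes to -0.9 kcal/mol in the median and to between -1.3 kcal/mol and 0.0 kcal/mol in eight of ten: this step lies inside that span. A next step of this class computed alike: its barrier at M06-2X/def2-TZVP plus the class's median, give or take 0.9 kcal/mol, is what to expect at ωB97M-V/def2-TZVP: it held in eight of ten or more of these steps. This step's own sum, 15.4 kcal/mol, misses its barrier at ωB97M-V/def2-TZVP by 0.2 kcal/mol: within the allowance.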